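`CN(C)C(=O)[C:2]1=[CH:4][CH2:6][C:7]1=O`

A: Start with the groups. The dimethylamide group stands on C2, a ring carbon, with its own carbonyl outside the ring. C2 is double-bonded to C4 and singly bonded to C7, the ketone carbon. C6 is a methylene between C4 and C7.

B: Then draw the whole change.

A: `CN(C)C(=O)[C:2]1=[CH:4][CH2:6][C:7]1=O>>CN(C)C(=O)[C:2]([CH:4]=[CH2:6])=[C:7]=O`

B: The ring as drawn holds four carbon atoms, and the right side holds none. What is this step?

A: As drawn, from left to right, this step is an electrocyclic ring opening of a cyclobutenone to a vinylketene.

B: Which bonds change?

A: C7-C6 breaks. C7-C2 rises to a double bond, and so does C4-C6. C2-C4 drops to a single bond. On the right, C2 carries the dimethylamide group, a vinyl group built from C4 and C6, and the ketene carbon C7.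

B: Two things are open. How high is the saddle point between these structures? Does that height move when the kind of energy changes?

A: Unless something else is named, an energy here is an electronic energy at ωB97M-V/def2-TZVP on geometries from B3LYP-D3(BJ)/def2-SVP in the gas phase, and a barrier is counted from the reactant at its lowest located minimum. The calculation puts on this opening a 27.3 kcal/mol barrier in electronic energy above the reactant at its lowest located minimum at ωB97M-V/def2-TZVP//B3LYP-D3(BJ)/def2-SVP in the gas phase.

B: And with the vibrational ground state counted?

A: The opening then carries a 25.4 kcal/mol barrier in electronic energy with zero-point energy above the reactant at its lowest located minimum at ωB97M-V/def2-TZVP//B3LYP-D3(BJ)/def2-SVP in the gas phase.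

B: Enthalpy next?

A: Here the step has a 25.6 kcal/mol barrier in enthalpy above the reactant at its lowest located minimum at ωB97M-V/def2-TZVP//B3LYP-D3(BJ)/def2-SVP in the gas phase.

B: And free energy?

A: The step comes with a 25.5 kcal/mol barrier in free energy (harmonic, 1 atm) above the reactant at its lowest located minimum at ωB97M-V/def2-TZVP//B3LYP-D3(BJ)/def2-SVP in the gas phase.

B: What happens when the low modes are handled another way?

A: The opening then shows a 25.3 kcal/mol barrier in free energy (low modes after Grimme, 1 atm) above the reactant at its lowest located minimum at ωB97M-V/def2-TZVP//B3LYP-D3(BJ)/def2-SVP in the gas phase.

B: One term remains, the standard state. What is that?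

A: The standard state is the reference concentration of a dissolved species, to which its free energy is referred.

B: Change that reference, then, for each of the two treatments of the modes.

A: The harmonic route shows a 25.5 kcal/mol barrier in free energy (harmonic, 1 M) above the reactant at its lowest located minimum at ωB97M-V/def2-TZVP//B3LYP-D3(BJ)/def2-SVP in the gas phase. The other route shows a 25.3 kcal/mol barrier in free energy (low modes after Grimme, 1 M) above the reactant at its lowest located minimum at ωB97M-V/def2-TZVP//B3LYP-D3(BJ)/def2-SVP in the gas phase.

B: Where does the step lead?

A: The step has a reaction energy of -1.4 kcal/mol in electronic energy between the minima at the two ends of the path at ωB97M-V/def2-TZVP//B3LYP-D3(BJ)/def2-SVP in the gas phase.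

B: And on the level of the geometries?

A: The step has a reaction energy of -3.0 kcal/mol in electronic energy between the minima at the two ends of the path at B3LYP-D3(BJ)/def2-SVP in the gas phase.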